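Question: for the cycloaddition `N#C/[CH:1]=[CH:7]/[CH:4]=[CH2:9].C/[CH:3]=[CH:6]/[N+](=O)[O-]>>C[C@@H:3]1[CH2:9][CH:4]=[CH:7][C@@H:1](C#N)[C@H:6]1[N+](=O)[O-]`, how high is the barrier at each level applied to it, and how does each level shift it against the level of the geometry?

Start with the groups as drawn. In the diene `N#C/[CH:1]=[CH:7]/[CH:4]=[CH2:9]` the cyano group sits on C1, while the other terminus, C9, is an unsubstituted methylene end. C7 and C4 are the inner carbons and carry only hydrogen. In the alkene `C/[CH:3]=[CH:6]/[N+](=O)[O-]` the methyl group sits on C3 and the nitro group on C6. The product `C[C@@H:3]1[CH2:9][CH:4]=[CH:7][C@@H:1](C#N)[C@H:6]1[N+](=O)[O-]` is a six-membered carbocycle in which the carbon with the cyano group stands next to the carbon with the nitro group, and the carbon with the methyl group stands next to the former methylene end.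

From this the bond changes can be read. C9-C3 forms and C1-C6 forms. C9-C4 drops to a single bond, C7-C1 drops to a single bond, and C3-C6 drops to a single bond. C4-C7 rises to a double bond. At the saddle point the reacting atoms form a ring of six atoms, and its shape is endo.

The saddle point and the minima on both sides were optimised at B3LYP-D3(BJ)/def2-SVP; every other level is a single point on those structures. What barrier does each level assign to this step, and what reaction energy goes with it? As a convention, energies are given in electronic energy at B3LYP-D3(BJ)/def2-SVP in the gas phase, unless something else is named, and a barrier is counted from the separated molecules.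

For the barriers, keeping the structures of the saddle point and of the minima on both sides as B3LYP-D3(BJ)/def2-SVP gave them, the barrier in electronic energy above the separated molecules in the gas phase is 12.9 kcal/mol at B3LYP-D3(BJ)/def2-SVP, 17.8 kcal/mol at B3LYP-D3(BJ)/def2-TZVP, 11.1 kcal/mol at PBE0-D3(BJ)/def2-SVP, 20.1 kcal/mol at ωB97M-V/def2-TZVP and 17.0 kcal/mol at ωB97X-D/def2-SVP.

Now the reaction energies. The geometry's own level yields a -38.3 kcal/mol reaction energy in electronic energy between the separate, relaxed molecules of the two sides at B3LYP-D3(BJ)/def2-SVP in the gas phase. With the other basis set on this saddle point comes a -30.2 kcal/mol reaction energy in electronic energy between the separate, relaxed molecules of the two sides at B3LYP-D3(BJ)/def2-TZVP//B3LYP-D3(BJ)/def2-SVP in the gas phase. Next stands a -48.1 kcal/mol reaction energy in electronic energy between the separate, relaxed molecules of the two sides at PBE0-D3(BJ)/def2-SVP//B3LYP-D3(BJ)/def2-SVP in the gas phase. Then comes a -41.3 kcal/mol reaction energy in electronic energy between the separate, relaxed molecules of the two sides at ωB97M-V/def2-TZVP//B3LYP-D3(BJ)/def2-SVP in the gas phase. The remaining level has a -46.8 kcal/mol reaction energy in electronic energy between the separate, relaxed molecules of the two sides at ωB97X-D/def2-SVP//B3LYP-D3(BJ)/def2-SVP in the gas phase.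

Which way, and by how much, does each level shift the barrier? Going from B3LYP-D3(BJ)/def2-SVP to B3LYP-D3(BJ)/def2-TZVP//B3LYP-D3(BJ)/def2-SVP, in electronic energy in the gas phase, raises the barrier, counted from the separated molecules, by 4.9 kcal/mol. Going from B3LYP-D3(BJ)/def2-SVP to PBE0-D3(BJ)/def2-SVP//B3LYP-D3(BJ)/def2-SVP, in electronic energy in the gas phase, lowers the barrier, counted from the separated molecules, by 1.8 kcal/mol. Going from B3LYP-D3(BJ)/def2-SVP to ωB97M-V/def2-TZVP//B3LYP-D3(BJ)/def2-SVP, in electronic energy in the gas phase, raises the barrier, counted from the separated molecules, by 7.2 kcal/mol. Going from B3LYP-D3(BJ)/def2-SVP to ωB97X-D/def2-SVP//B3LYP-D3(BJ)/def2-SVP, in electronic energy in the gas phase, raises the barrier, counted from the separated molecules, by 4.1 kcal/mol.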